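`c1c(C(C)(C)C)ccc(S(=O)(=O)N2CCN(CC2)[C@@H:5]([CH3:1])[C:2](=[O:3])[N:6]2[CH2:4][C@H]3[C@H](C3)[CH2:7]2)c1`

A benzene ring carrying a tert-butyl group is joined through a sulfonyl group to a piperazine ring, and the far nitrogen of that piperazine bonds to C5. C5 carries the methyl C1 and the carbonyl carbon C2, and C2 bonds to N6, the nitrogen of a pyrrolidine ring fused to a cyclopropane ring. Here is the whole thing: `c1c(C(C)(C)C)ccc(S(=O)(=O)N2CCN(CC2)[C@@H:5]([CH3:1])[C:2](=[O:3])[N:6]2[CH2:4][C@H]3[C@H](C3)[CH2:7]2)c1`

No bond forms or breaks: this is a rotation about the bond from carbon to nitrogen in a tertiary amide. The moving bond is C2-N6. On its carbon side sit O3 and C5; on its nitrogen side sit the ring methylene carbons C4 and C7, each bonded to a cyclopropane carbon. The sulfonyl end lies far from this bond, and I treat it as baggage. Coordinates and energies were computed with OrbMol v2, which is a neural network potential. Notes to self on what the drawing leaves open. Which ring carbon faces O3 at each end, and where do C4 and C7 go on the way? Does C2-N6 stretch at the top? Does N6 fold? Does the C5 side stay put while the ring turns? How high is the climb, and where does the finish sit against the start?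

First, the ring around the axis. At the outset C7 stands on the side of O3, and at the finish C4 does. At the top C7 and C4 straddle the carbonyl plane and lean toward O3. The torsion angle O3-C2-N6-C4 reads 56° at the top, against about -175° at the outset and about 5° at the finish. The torsion O3-C2-N6-C7 is about -10° at the outset, -66° at the top and about 175° at the finish.

Now the bonds and the nitrogen. C2-N6 is 1.36 Å at the outset, 1.44 Å at the top and 1.36 Å at the finish. The total of the bond angles around N6 goes from 359° at the outset to about 335° at the top and to 359° at the finish. C2-O3 passes from 1.22 Å at the outset to 1.21 Å at the top and to 1.23 Å at the finish. C2-C5 goes from 1.54 Å through 1.52 Å at the top to 1.54 Å.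

Then the far side of the carbonyl. The group joined through C5-C2 turns as well. The dihedral angle C1-C5-C2-O3 goes from about 90° at the outset to 119° at the top and to about -140° at the finish. The potential approximates ωB97M-V with def2-TZVPD.

On to the energies, taken along this same path. Barriers start from the starting form, as gas-phase electronic energy. The climb comes to a barrier of 18.5 kcal/mol. The barrier rests on one initial conformer. Going on, the profile gives a return barrier of 15.9 kcal/mol. Counted from the start, the final form is 2.6 kcal/mol higher. Only one of the two ways over the top was calculated.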